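Around the reacting atoms of `[H]/N=[C:5](\C)[N:7](N)/[CH:8]=[N:2]/C>>[H]/N=[C:5](\C)[N:2](C)/[CH:8]=[N:7]/N` the drawing shows an amino group on N7, a methyl group on N2, a methyl group and an imino group on C5, and a single hydrogen on C8. A carbon-nitrogen bond forms, a carbon-nitrogen bond breaks, a carbon-nitrogen single bond becomes a double bond and a carbon-nitrogen double bond becomes a single bond: this pattern the step shares with the other members of its class, steps that start from one molecule, all from two public data sets, all recomputed alike. In the steps of one class the same bonds change and the same ones share an atom; the members have at most 9 non-hydrogen atoms.

The reactant is an open chain in which N7 stands between C5 and C8 and bears no hydrogen. The imino group is joined to C5 by a double bond and carries its hydrogen on nitrogen. C8 is joined to N7 by a single bond and to N2 by a double bond, which places both nitrogens N7 and N2 on C8, while C5 is bonded to N7 alone of the two. N7 has three neighbours, C5, C8 and the amino nitrogen, and N2 has two, C8 and its methyl carbon. In the step, C5-N2 forms, and N2 now bears C5, C8 and its methyl group. N7-C5 breaks and N7-C8 rises to a double bond, which leaves N7 bearing C8 and the amino group, and C8-N2 drops to a single bond. At the saddle point the reacting atoms C5, N7, C8 and N2 form a ring of four atoms.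

On geometries from B3LYP-D3(BJ)/def2-SVP throughout: electronic energies in the gas phase, with barriers from the minimum at the reactant end of the path. This step's barrier is 53.0 kcal/mol at B3LYP-D3(BJ)/def2-SVP and 50.8 kcal/mol at ωB97M-V/def2-TZVP: it moves by -2.2 kcal/mol. The 83 steps of its class computed alike show -0.6 kcal/mol in the median for that change, eight of ten between -2.2 kcal/mol and +4.5 kcal/mol: this step lies at the lower edge of that span. The class's median move, -0.6 kcal/mol, is smaller than the allowance, so it is the allowance that counts; what carries over to a next step computed alike is the barrier at B3LYP-D3(BJ)/def2-SVP plus the class's median, with an allowance of 5.1 kcal/mol, as an estimate of the barrier at ωB97M-V/def2-TZVP: it held in eight of ten or more of these steps. Two distances for this step: 2.2 kcal/mol between its barriers at B3LYP-D3(BJ)/def2-SVP and at ωB97M-V/def2-TZVP as they stand, 1.6 kcal/mol once the median is added (52.4 kcal/mol): the latter is within the allowance. This step belongs to the 83 steps counted.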